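Let us start from the drawing on the board: `C=C[N:5]=[N+:7]=[N-:1].COC(=O)OC[C:3]#[CH:9]>>C=C[n:5]1[n:7][n:1][cH:9][c:3]1COC(=O)OC`. In the left molecule a vinyl group sits on N5, N7 stands next to it with a formal positive charge, and N1 at the end of the chain carries a formal negative charge. In the right molecule C3 and C9 share the triple bond; C3 carries a methylene group that leads on to the methyl carbonate, and C9 carries a hydrogen. The drawing asks for two new bonds, N5-C3 and N1-C9. The product has a five-membered ring.

As drawn, from left to right, this step is a 1,3-dipolar cycloaddition of an azide to an alkyne.

One saddle point lies between these two ends, and we can quote several numbers for it. How high is it? What happens to that number as we change the kind of energy? And from where do we count?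

We fix one convention for a start: unless something else is named, barriers are counted from the separated molecules and given in electronic energy, in the gas phase, at ωB97M-V/def2-TZVP//B3LYP-D3(BJ)/def2-SVP. This saddle point then has a barrier that comes to 19.1 kcal/mol above the separated molecules, in electronic energy at ωB97M-V/def2-TZVP//B3LYP-D3(BJ)/def2-SVP in the gas phase.

Now we go through the kinds of energy one at a time. With the zero-point term included, we write a barrier that comes to 19.6 kcal/mol above the separated molecules, in electronic energy with zero-point energy at ωB97M-V/def2-TZVP//B3LYP-D3(BJ)/def2-SVP in the gas phase. Next comes a barrier that comes to 19.4 kcal/mol above the separated molecules, in enthalpy at ωB97M-V/def2-TZVP//B3LYP-D3(BJ)/def2-SVP in the gas phase.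

The free energy of activation is the difference in free energy between the transition state and the starting point of the count, and it is the quantity that enters the rate constant. For this step the calculation has a barrier that comes to 31.0 kcal/mol above the separated molecules, in free energy (harmonic, 1 atm) at ωB97M-V/def2-TZVP//B3LYP-D3(BJ)/def2-SVP in the gas phase. A different treatment of the low modes brings us to a barrier that comes to 32.4 kcal/mol above the separated molecules, in free energy (low modes after Grimme, 1 atm) at ωB97M-V/def2-TZVP//B3LYP-D3(BJ)/def2-SVP in the gas phase. The standard state is the last thing we change, and there we find a barrier that comes to 29.1 kcal/mol above the separated molecules, in free energy (harmonic, 1 M) at ωB97M-V/def2-TZVP//B3LYP-D3(BJ)/def2-SVP in the gas phase, and beside it a barrier that comes to 30.5 kcal/mol above the separated molecules, in free energy (low modes after Grimme, 1 M) at ωB97M-V/def2-TZVP//B3LYP-D3(BJ)/def2-SVP in the gas phase.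

Up to here every count has started from the separated molecules. The other zero is the complex that the two partners form, the minimum at the reactant end of the path. Our next number for the same saddle point is a barrier that comes to 22.8 kcal/mol above the complex of the two partners, in electronic energy at ωB97M-V/def2-TZVP//B3LYP-D3(BJ)/def2-SVP in the gas phase. Beside it we can write a barrier that comes to 25.3 kcal/mol above the complex of the two partners, in free energy (harmonic, 1 atm) at ωB97M-V/def2-TZVP//B3LYP-D3(BJ)/def2-SVP in the gas phase.

How far apart do the two zeros lie? Counted from the complex of the two partners the barrier in electronic energy at B3LYP-D3(BJ)/def2-SVP in the gas phase is 5.0 kcal/mol higher than counted from the separated molecules. The depth of the complex is no sharp number here: in a double-zeta basis close partners borrow each other's basis functions, and that lowers both the complex and the transition state by a few kcal/mol against the separated molecules.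

Where does the step lead? The path has a reaction energy of -69.6 kcal/mol between the minima at the two ends of the path, in electronic energy at B3LYP-D3(BJ)/def2-SVP in the gas phase. The step shows a reaction energy of -69.8 kcal/mol between the minima at the two ends of the path, in electronic energy at ωB97M-V/def2-TZVP//B3LYP-D3(BJ)/def2-SVP in the gas phase.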